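Let us start with what stands on the board. One molecule carries a carbon-carbon triple bond on a benzene ring, with a nitro group at the meta position. The other is a boron atom with a methyl group and two chlorines. The step as drawn is `O=[N+]([O-])c1cccc([C:8]#[CH:1])c1.C[B:4](Cl)[Cl:9]>>C[B:4](Cl)/[C:8](c1cccc([N+](=O)[O-])c1)=[CH:1]\[Cl:9]`. Partner A is `[CH:1]#[C:8]c1cccc([N+](=O)[O-])c1`, which bears C1 and C8, and partner B is `C[B:4](Cl)[Cl:9]`, which bears B4 and Cl9. As drawn, from left to right, this step is a haloboration of an alkyne, boron and the halogen adding to one side over four centres.

C8 bears the ring and C1 bears a hydrogen, while B4 keeps its methyl group and the other chlorine. Reading across the arrow, C8-B4 forms, C1-Cl9 forms and B4-Cl9 breaks. C8-C1 is drawn triple on the left and double on the right.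

For the bookkeeping, by bond order is meant the Wiberg bond order in the IAO basis, by charge the IAO charge, at B3LYP-D3(BJ)/def2-SVP. What do we want to know? How far has each bond come at the saddle point? Which of the two new bonds moves first? Where does charge go, and what does it cost to bend each partner into shape?

Take the geometry. The saddle point shows C8-B4 at 1.74 Å and C1-Cl9 at 2.42 Å and B4-Cl9 at 1.95 Å at the transition state. The bond that breaks starts out as B4-Cl9 at 1.77 Å at the reactant end of the path. The new bonds finish as C8-B4 at 1.58 Å at the product end of the path and C1-Cl9 at 1.75 Å.

Now the progress of each bond. C8-B4 stands at 62% of its change in bond order at the transition state. For the other new bond, C1-Cl9 stands at 24% of its change in bond order. B4-Cl9 stands at 36% of its change in bond order. On average the three forming and breaking bonds stand at 41% of their change in bond order, and this is a central transition state.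

What about the sequence? Along the path C8-B4 changes before C1-Cl9, and along the path C1-Cl9 and B4-Cl9 change together. Along the path the bonds change in one stage.

Let us follow the charge on the two atoms that meet. At the carbon receiving chlorine, we go from -0.19 e on C1 at the reactant end of the path to 0.01 e on C1 at the transition state. At the chlorine itself, we go from -0.07 e on Cl9 at the reactant end of the path to -0.17 e on Cl9 at the transition state. Turning to the frontier orbitals, the gap from the HOMO of partner A to the LUMO of partner B at B3LYP-D3(BJ)/def2-SVP, 6.1 eV, is larger than the gap from the HOMO of partner B to the LUMO of partner A at B3LYP-D3(BJ)/def2-SVP, 5.7 eV.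

Next come the energies, and here the level is ωB97M-V/def2-TZVP//B3LYP-D3(BJ)/def2-SVP in the gas phase, energies are told in electronic energy and a barrier is measured from the complex of the two partners, save where something else is named. What does the bending cost? The electronic distortion energy of partner A at B3LYP-D3(BJ)/def2-SVP in the gas phase, 15.9 kcal/mol, is smaller than that of partner B, 27.2 kcal/mol. Bringing in the attraction between the bent partners, the 15.9 kcal/mol of electronic energy to distort partner A, the 27.2 kcal/mol of electronic energy to distort partner B and the electronic interaction energy of -25.7 kcal/mol between them add up to the barrier of 17.4 kcal/mol in electronic energy above the separated molecules at B3LYP-D3(BJ)/def2-SVP in the gas phase.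

How high is the climb from the complex? The calculation gives a 25.6 kcal/mol barrier above the complex of the two partners, in electronic energy at ωB97M-V/def2-TZVP//B3LYP-D3(BJ)/def2-SVP in the gas phase. And where does the step end? The path closes with a reaction energy of -7.9 kcal/mol between the minima at the two ends of the path, in electronic energy at ωB97M-V/def2-TZVP//B3LYP-D3(BJ)/def2-SVP in the gas phase.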